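How far along its path does the saddle point of this step lie, and does this step go with the others of its class?

Let us begin at the reactant end of the path, before any bond has started to change: `CC[S@@:4](=O)c1cc(F)cc(F)c1.FC(F)(F)[C:9](=[O:2])[O:6][OH:8]>>CC[S@@:4](=O)(c1cc(F)cc(F)c1)=[O:8].FC(F)(F)[C:9]([OH:2])=[O:6]`. As drawn, from left to right, this step is an oxidation of a sulfoxide to a sulfone by a peracid.

On the left stand two separate molecules. The first, `CC[S@@:4](=O)c1cc(F)cc(F)c1`, is the sulfoxide. Its sulfur atom, S4, carries three groups as drawn: an ethyl group, an oxygen joined by a double bond, and a phenyl ring. That ring bears two fluorine atoms, and each of them stands meta to the ring carbon bonded to S4. The oxygen already on S4 has no label, and it stays there from one side of the reaction to the other.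

The second molecule, `[O:2]=[C:9]([O:6][OH:8])C(F)(F)F`, is the peracid. Its carbon C9 carries a trifluoromethyl group, a double bond to O2 and a single bond to O6. O6 is joined by a single bond to O8, and O8 carries H8. Read along the chain, the atoms run C9, O6, O8, H8, with O2 standing on C9 as the carbonyl oxygen.

Now compare the two sides, atom by atom. The S4-O8 bond forms, and this gives the sulfur its second oxygen. The right-hand side shows the sulfone, `CC[S:4](=O)(=[O:8])c1cc(F)cc(F)c1`, with the ethyl group and the fluorinated ring still on S4. At O8 two bonds break: the O8-O6 bond and the O8-H8 bond. O8 begins with O6 and H8 as its neighbours and ends with S4 as its one neighbour. H8 moves over to the carbonyl oxygen, where the H8-O2 bond forms.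

What remains of the peracid is the carboxylic acid `[O:6]=[C:9]([OH:2])C(F)(F)F`. In the drawing, C9-O2 drops to a single bond, and O2 is now the hydroxyl oxygen. O6-C9 rises to a double bond, and O6 is now the carbonyl oxygen. The trifluoromethyl group stays on C9 on both sides of the reaction.

At B3LYP-D3(BJ)/def2-SVP in the gas phase: electronic energies, counted from the complex of the two partners; a bond's progress is the share made of its change in Wiberg bond order between the path's two ends.

9.3 kcal/mol up to the saddle point, -65.9 kcal/mol from end to end of the path.

At the saddle point S4-O8 measures 2.22 Å (bond order 0.28), H8-O2 measures 1.82 Å (bond order 0.09), O8-H8 measures 1.00 Å (bond order 0.76) and O8-O6 measures 1.74 Å (bond order 0.57).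

There the four forming and breaking bonds have come 18% of their way on the mean; in its class, 47 steps computed alike, the median is 24% and eight of ten lie between 21% and 26%: this step lies under the lower end of that span.

Of these steps the half with a reaction energy of -64.1 kcal/mol or under has its saddle points at a median of 23%, the other half at 25%: 2 points apart, the more downhill half the less far along, but step by step the tie is weak (a correlation of +0.46 between reaction energy and progress; under +0.50): in this class the two halves do not part clearly; this step is of the more downhill half.

Three classes computed alike, in the order of their median reaction energies, each with that median and with the median of how far the bonds have come at its saddle points: this step's own class, 47 steps: -64.1 kcal/mol, 24%; 168 steps of the kind a [3,3]-sigmatropic rearrangement of an allylic cyanate or thiocyanate to an isocyanate or isothiocyanate: -29.7 kcal/mol, 38%; 227 steps of the kind a loss of carbon monoxide from a pyrrole-2,3-dione to an imidoylketene: +38.0 kcal/mol, 74%.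

A next step of this step's class has 3 points to allow for around the class's median: eight of ten or more of its steps keep within that. The def2-SVP basis is too small for the bonds of oxidised sulfur. For steps of this kind the more reliable ωB97M-V/def2-TZVP puts the reaction energy about 14 kcal/mol lower than B3LYP-D3(BJ)/def2-SVP does, which would make it about -80 kcal/mol for this step. At ωB97M-V/def2-TZVP the median reaction energy for this step's class would be about -78 kcal/mol in place of -64.1 kcal/mol. At ωB97M-V/def2-TZVP the median reaction energy for the loss of carbon monoxide from a pyrrole-2,3-dione to an imidoylketene would be about +29 kcal/mol in place of +38.0 kcal/mol.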